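`C[C:2]#[C:4]C.Brc1ccc([S:9][OH:3])cc1>>C/[CH:2]=[C:4](\C)[S@:9](c1ccc(Br)cc1)=[O:3]`

`C[C:2]#[C:4]C.C[Si](C)(C)C[S:9][OH:3]>>C[Si](C)(C)C[S@:9](/[C:4](C)=[CH:2]/C)=[O:3]`

One class holds both reactions shown: taken from left to right as drawn, either one is a syn addition of a sulfenic acid to an alkyne over five centres, giving the vinyl sulfoxide.

Both reactions have the same alkyne on the left-hand side, with C2 and C4 joined by the triple bond and a methyl group on each of them. Beside it stands a sulfenic acid, in which S9 is bonded to O3 and O3 to H3. The right-hand side of each reaction is a single molecule, the vinyl sulfoxide. It has two bonds that the left-hand side lacks, C2-H3 and C4-S9, and the bond O3-H3 is gone. C2-C4, a triple bond on the left, is a double bond on the right, and the sulfur-oxygen bond, single on the left, is drawn double on the right. The one group that is changed stands on S9, an atom whose bonds change, and it is bonded there on both sides of each reaction. In the 4-bromophenyl member, a ring carbon is attached to S9, and the bromine atom sits on the ring position opposite, further off. In the (trimethylsilyl)methyl member, a methylene carbon is attached to S9, and the silicon atom sits on that carbon, one atom further off.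

Reactants and products keep their gas-phase structures, and the solvent model is applied to these in a single-point calculation; two reaction energies within 1.0 kcal/mol of each other are too close to call; otherwise the more negative one is named as the lower; only the medium changes; the reaction energies stay electronic and at B3LYP-D3(BJ)/def2-SVP; for both members the reaction energy is taken between the separate, relaxed molecules of the two sides, right-hand side less left-hand side.

The reaction energies in the gas phase are -21.9 kcal/mol (the 4-bromophenyl member) and -24.9 kcal/mol (the (trimethylsilyl)methyl member): a difference of 3.0 kcal/mol, and the (trimethylsilyl)methyl member lies lower.

In a conductor-like polarizable continuum model of acetonitrile the reaction energy of the 4-bromophenyl member is -20.8 kcal/mol and that of the (trimethylsilyl)methyl member -24.0 kcal/mol: a difference of 3.2 kcal/mol, and the (trimethylsilyl)methyl member lies lower.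

The difference, the (trimethylsilyl)methyl member's reaction energy less the 4-bromophenyl member's, is what a formal exchange would cost or give: the (trimethylsilyl)methyl member's reaction forwards together with the 4-bromophenyl member's backwards.

Between the gas phase and the conductor-like model of acetonitrile the shifts in reaction energy are +1.1 kcal/mol for the 4-bromophenyl member, +0.9 kcal/mol for the (trimethylsilyl)methyl member; the difference between the two changes by 0.2 kcal/mol, from -3.0 kcal/mol to -3.2 kcal/mol.

Within the class (279 counted pairs from 200 reactions), 0.5 kcal/mol is the median size of a difference's change, 0.9 kcal/mol that of a reaction energy's shift; in eight pairs out of ten the change is 1.0 kcal/mol or less; 191 pairs can be ranked in the gas phase, and in the conductor-like model of acetonitrile the ranking is unchanged in 176, reversed in none and lost, as too close, in 15; this pair is one of the pairs counted for the class.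

Looking ahead to the next pair of this class, the difference in the gas phase is kept as the estimate in the conductor-like model of acetonitrile, with 1.0 kcal/mol either way covering eight cases out of ten; of the 191 ranked pairs the ranking survives in 176; one reaction energy alone shifts by 0.9 kcal/mol in the median, more than the 0.5 kcal/mol of a difference but short of double; whether the continuum model is right in itself, these counts do not say.

The rule, applied to this pair, misses by 0.2 kcal/mol, within the 1.0 kcal/mol allowed; in the gas phase as in the conductor-like model of acetonitrile, the lower reaction energy belongs to the (trimethylsilyl)methyl member.

How often such an estimate holds was counted on some computed cases of the class; for further cases it may hold less often.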